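`C/[CH:4]=[CH:8]/[CH2:2][SiH2:5]c1ccc([N+](=O)[O-])cc1>>C[C@H:4]([CH:8]=[CH2:2])[SiH2:5]c1ccc([N+](=O)[O-])cc1`

`CC(C)C[SiH2:5][CH2:2]/[CH:8]=[CH:4]/C>>CC(C)C[SiH2:5][C@H:4](C)[CH:8]=[CH2:2]`

Read from left to right, both reactions drawn here are of one class: each is a 1,3-silyl shift of an allylsilane.

One thing differs between the two drawings: the group on Si5, a 4-nitrophenyl ring in the 4-nitrophenyl member and an isobutyl chain in the isobutyl member. The rest of the starting molecule is shared. Si5 also carries two hydrogens and is bonded to C2, the methylene end of a four-carbon chain. C2 is joined to C8, a double bond links C8 to C4, and C4 carries a methyl group. In both members Si5-C4 forms and Si5-C2 breaks. In the same step, C8-C4 drops to a single bond and C2-C8 rises to a double bond. The changed group sits directly on Si5, an atom that gains one bond and loses another, and its own bond to Si5 stays intact in both reactions. In the 4-nitrophenyl member, the nitro group stands on the ring carbon para to the one bonded to Si5. In each product, Si5 is bonded to C4, which also holds the methyl group, one hydrogen and a terminal vinyl group made up of C8 and C2. C4 is drawn as a stereocentre.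

No structure is optimised anew for either level: the geometries are those of B3LYP-D3(BJ)/def2-SVP; for either member a barrier is the height above the reactant at its lowest located minimum; two barriers that lie 1.0 kcal/mol or less apart count as too close to call; the numbers compared are electronic energies in the gas phase.

At B3LYP-D3(BJ)/def2-SVP, the 4-nitrophenyl member has a barrier of 48.8 kcal/mol and the isobutyl member one of 51.8 kcal/mol; the gap is 3.0 kcal/mol, and the lower barrier is the 4-nitrophenyl member's.

The 4-nitrophenyl member comes to a barrier of 46.0 kcal/mol at ωB97M-V/def2-TZVP, the isobutyl member to one of 49.9 kcal/mol: the two lie 3.9 kcal/mol apart, and the 4-nitrophenyl member has the lower barrier.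

Between B3LYP-D3(BJ)/def2-SVP and ωB97M-V/def2-TZVP the two barriers move by -2.8 kcal/mol (the 4-nitrophenyl member) and -1.9 kcal/mol (the isobutyl member); the gap, the isobutyl member's barrier less the 4-nitrophenyl member's, goes from +3.0 kcal/mol to +3.9 kcal/mol: a move of 0.9 kcal/mol.

Among 245 counted pairs that 186 reactions of the class form, the median size of a barrier's move is 0.8 kcal/mol, that of a gap's move 0.5 kcal/mol; 1.5 kcal/mol or less holds for eight of ten gaps; among the 158 pairs with a called gap at B3LYP-D3(BJ)/def2-SVP the order is the same at ωB97M-V/def2-TZVP for 135, the other way round for none and too close to call for 23; this pair is among those counted.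

As for a further pair of this class, the gap at ωB97M-V/def2-TZVP is usually found within 1.5 kcal/mol of the gap at B3LYP-D3(BJ)/def2-SVP; against a gap's 0.5 kcal/mol, a barrier's own median move is 0.8 kcal/mol: more, but not twice as much; these numbers leave aside how near either level comes to the truth.

Here the gap moves by 0.9 kcal/mol and so lies within the 1.5 kcal/mol that eight of ten keep; and the order stands: the lower barrier is the 4-nitrophenyl member's at B3LYP-D3(BJ)/def2-SVP and at ωB97M-V/def2-TZVP.

How often such an estimate holds was counted on some computed cases of the class; for further cases it may hold less often.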